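`COC(=O)C[NH+:1](CC(=O)OC)[BH3-:3].[CH2:5]=[O:7]>>COC(=O)C[N:1](CC(=O)OC)[BH2:3].[CH3:5][OH:7]`

`CCC[NH+:1](CCC)[BH3-:3].[CH2:5]=[O:7]>>CCC[N:1](CCC)[BH2:3].[CH3:5][OH:7]`

The two reactions drawn here belong to one class: read from left to right, each is a transfer of two hydrogens from an amine borane to a carbonyl group.

In the (methoxycarbonyl)methyl member and the propyl member alike, the carbonyl partner is formaldehyde, with carbon C5 doubly bonded to oxygen O7, and the other partner is an amine borane: nitrogen N1 is bonded to boron B3, N1 carries the hydrogen H1 and a formal positive charge, and B3 carries three hydrogens, one of them H3, and a formal negative charge. Two bonds form and two break in each reaction. H1 passes from nitrogen to oxygen: H1-N1 breaks and H1-O7 forms. H3 passes from boron to carbon: B3-H3 breaks and H3-C5 forms, and C5-O7 drops to a single bond. The one change between the members lies in the two like groups on N1, an atom that gives up a bond. In the (methoxycarbonyl)methyl member each is a methylene carbon bearing a methyl ester group; in the propyl member each is an unbranched chain of three carbons. Both groups stand directly on N1, and no bond within them forms or breaks. The products are methanol, with the former H3 on C5 and the former H1 on O7, and an aminoborane in which N1 keeps its two groups and B3 keeps two hydrogens, with neither atom drawn with a charge.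

Which barrier is the lower is said only for gaps over 1.0 kcal/mol; no structure is optimised anew for either level: the geometries are those of B3LYP-D3(BJ)/def2-SVP; every barrier below is an electronic energy in the gas phase; for either member a barrier is the height above the separated molecules.

At M06-2X/def2-TZVP the barrier is 4.3 kcal/mol for the (methoxycarbonyl)methyl member and 2.9 kcal/mol for the propyl member, a gap of 1.4 kcal/mol with the propyl member as the lower.

At ωB97M-V/def2-TZVP the calculation gives 6.0 kcal/mol for the (methoxycarbonyl)methyl member and 4.4 kcal/mol for the propyl member; between the two lies a gap of 1.6 kcal/mol, the propyl member being the lower.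

Set against M06-2X/def2-TZVP, ωB97M-V/def2-TZVP moves the (methoxycarbonyl)methyl member's barrier by +1.7 kcal/mol and the propyl member's by +1.5 kcal/mol; the gap between the two, counted as the propyl member's barrier less the (methoxycarbonyl)methyl member's, changes from -1.4 kcal/mol to -1.6 kcal/mol, by 0.2 kcal/mol.

Among 85 counted pairs that 88 reactions of the class form, 1.9 kcal/mol is the median size of a barrier's move and 0.2 kcal/mol that of a gap's; eight of ten gaps move by 0.3 kcal/mol or less; where the gap is called at M06-2X/def2-TZVP, in 49 pairs, the order holds at ωB97M-V/def2-TZVP in 48, turns in none and is too close to call in 1; this pair is one of those counted.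

Should a further pair of this class come up, the gap at M06-2X/def2-TZVP stands for the gap at ωB97M-V/def2-TZVP, give or take 0.3 kcal/mol in eight cases of ten; a barrier by itself moves by 1.9 kcal/mol in the median, at least twice as far as a gap (0.2 kcal/mol); these numbers are on the change of level alone, not on how true either level is.

Here the gap moves by 0.2 kcal/mol and so lies within the 0.3 kcal/mol that eight of ten keep; and the order stands: the lower barrier is the propyl member's at M06-2X/def2-TZVP and at ωB97M-V/def2-TZVP.

How often such an estimate holds was counted on some computed cases of the class; for further cases it may hold less often.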